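Let us start with what the forecaster has on its side of the board: the two structures, the bonds that change, the level, the medium and the question asked. What it lacks is every number from the calculation, and we keep that in mind as we go through its reasoning.

We draw the whole step from left to right: `FC(F)(F)c1ccc([N:8]=[N+:9]=[N-:5])cc1.c1coc(C[C:4]#[CH:2])n1>>FC(F)(F)c1ccc(-[n:8]2[n:9][n:5][cH:2][c:4]2Cc2ncco2)cc1`.

As drawn, from left to right, this step is a 1,3-dipolar cycloaddition of an azide to an alkyne.

Partner A is `[N-:5]=[N+:9]=[N:8]c1ccc(C(F)(F)F)cc1`, which bears N5, N8 and N9, and partner B is `[CH:2]#[C:4]Cc1ncco1`, which bears C2 and C4.

Let us read the drawing slowly. In partner A the chain of three nitrogens starts at N8, which sits on the benzene ring, runs through N9, which carries the formal positive charge, and ends at N5, which carries the formal negative charge. A trifluoromethyl group stands para to the azide on that benzene ring. In partner B, C2 is the alkyne end that carries hydrogen, and C4 carries a methylene group. That methylene links the alkyne to the oxazole ring, a ring of five atoms with one oxygen and one nitrogen. Two bonds form, N8-C4 and N5-C2, and they close a new ring through N8, N9, N5, C2 and C4. In the product the aryl group stays on N8 and the methylene stays on C4, on neighbouring atoms of the new ring.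

Now the forecaster's reasoning, beginning with the height of the barrier. The forecaster reasoned that the trifluoromethyl group would draw electron density through the benzene ring and lower the azide's frontier orbitals. The forecaster judged the alkyne essentially unactivated, since the methylene should insulate the oxazole ring. It reasoned that neither frontier pairing would dominate strongly with a mildly electron-poor azide facing a neutral alkyne. The forecaster expected the cost of bending azide and alkyne to push the barrier up, and it guessed one figure for that barrier above the complex of the two partners.

For the lengths, the forecaster reasoned that N8 with its aryl group must approach the substituted carbon C4. N8-C4 should therefore be the longer forming bond, and N5-C2 should be the shorter. The forecaster guessed a length for each. For the look of the transition state, the forecaster pictured both bonds still distant from their final lengths, and it reasoned that the transition state would be central.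

Now we go to the calculation. As for the energies, unless something else is named, an energy here is an electronic energy at ωB97M-V/def2-TZVP on geometries from B3LYP-D3(BJ)/def2-SVP in the gas phase and a barrier is counted from the complex of the two partners.

We take the frontier orbitals of the two molecules one at a time. Partner A has the HOMO of partner A at -6.8 eV at B3LYP-D3(BJ)/def2-SVP and the LUMO of partner A at -1.7 eV at B3LYP-D3(BJ)/def2-SVP. Partner B has the HOMO of partner B at -6.8 eV at B3LYP-D3(BJ)/def2-SVP and the LUMO of partner B at -0.3 eV at B3LYP-D3(BJ)/def2-SVP. The gap from the HOMO of partner B to the LUMO of partner A at B3LYP-D3(BJ)/def2-SVP, 5.2 eV, is smaller than the gap from the HOMO of partner A to the LUMO of partner B at B3LYP-D3(BJ)/def2-SVP, 6.6 eV.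

Next we split the climb into what each molecule pays for its new shape and what the two get back from each other. Here the 20.6 kcal/mol of electronic energy to distort partner A, the 9.9 kcal/mol of electronic energy to distort partner B and the electronic interaction energy of -20.4 kcal/mol between them add up to the barrier of 10.1 kcal/mol in electronic energy above the separated molecules at B3LYP-D3(BJ)/def2-SVP in the gas phase.

The step itself then faces a barrier that comes to 24.5 kcal/mol in electronic energy above the complex of the two partners at ωB97M-V/def2-TZVP//B3LYP-D3(BJ)/def2-SVP in the gas phase. The blind forecast of 24.5 kcal/mol for the barrier in electronic energy above the complex of the two partners at ωB97M-V/def2-TZVP//B3LYP-D3(BJ)/def2-SVP in the gas phase is exactly the calculated value and counts as a hit.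

Past the top of the path comes a reaction energy of -64.9 kcal/mol in electronic energy between the minima at the two ends of the path at ωB97M-V/def2-TZVP//B3LYP-D3(BJ)/def2-SVP in the gas phase.

We go back to the top of the path and look at its geometry. The optimised structure has N8-C4 measuring 2.27 Å at the transition state. The forecast of 2.32 Å for N8-C4 is 0.05 Å longer than the calculated value and counts as a hit.

The other new bond appears as N5-C2 measuring 2.08 Å. The forecast of 2.20 Å for N5-C2 is 0.12 Å longer than the calculated value and counts as a hit.

For scale, the product has N8-C4 measuring 1.37 Å at the product end of the path and N5-C2 measuring 1.36 Å.

What kind of transition state is this? To say how far the bonds have changed, we need one more convention: the bond orders are of Wiberg's kind, in the IAO basis and the charges are IAO charges, at B3LYP-D3(BJ)/def2-SVP. The forming bonds stand at N8-C4 with a bond order of 0.24 at the transition state and N5-C2 with a bond order of 0.35. The azide and alkyne bonds beside them stand at N9-N5 with a bond order of 2.12 and C4-C2 with a bond order of 2.52. Between the partners, partner B has given up 0.05 e of charge at the transition state, and partner A has taken up 0.05 e of charge at the transition state. Along the path the bonds change in one stage, and the two forming bonds have made 23% of their change in bond order on average at the transition state. The blind forecast that the transition state would be central does not hold: this is an early transition state.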